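The alkyne `CCOC[C:4]#[CH:2]` is a terminal one: C2 carries one hydrogen, and C4 carries an ethoxymethyl group, a methylene joined through an ether oxygen to an ethyl group. Its partner, nitrous oxide `[N-:8]=[N+:5]=[O:7]`, is a three-atom chain with no substituents, with O7 at one end, N8 at the other and N5 in the middle; N5 bears a formal positive charge and N8 a formal negative charge. The product is `CCOC[c:4]1[o:7][n:5][n:8][cH:2]1`. As drawn, from left to right, this step is a 1,3-dipolar cycloaddition of nitrous oxide to an alkyne.

Two bonds form, O7-C4 and N8-C2. The oxygen end of the chain sits on the carbon bearing the ethoxymethyl group, and N8 sits on the carbon bearing the hydrogen. The triple bond between C4 and C2 is gone, and those two carbons are neighbours in the new ring. The product ring has five members: one oxygen, two nitrogens and two carbons. Read round the ring, the atoms run C4, O7, N5, N8, C2. The product carries no formal charges.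

A reaction energy is the difference between the separate, relaxed molecules of the two sides; the geometries come from B3LYP-D3(BJ)/def2-SVP and stay the same at both levels; electronic energies in the gas phase are used throughout. At B3LYP-D3(BJ)/def2-SVP this step's reaction energy is -46.7 kcal/mol; at B3LYP-D3(BJ)/def2-TZVP it is -41.0 kcal/mol; the shift is +5.7 kcal/mol. In this class, with 119 steps counted, the shift has its median at +5.8 kcal/mol; +5.3 kcal/mol to +6.3 kcal/mol holds eight of ten; this step is among those counted and lies inside that span. As to a further step of the class, add 5.8 kcal/mol to the value at B3LYP-D3(BJ)/def2-SVP, and the result estimates that step's reaction energy at B3LYP-D3(BJ)/def2-TZVP, with a margin of 0.5 kcal/mol, that span's farthest reach from its median; such a margin covers the move from one level to the other and says nothing of the error left at the second. On this step: -46.7 kcal/mol plus 5.8 kcal/mol gives -40.9 kcal/mol; at B3LYP-D3(BJ)/def2-TZVP the calculation gives -41.0 kcal/mol, 0.1 kcal/mol away, inside the margin; taken over unchanged, the value at B3LYP-D3(BJ)/def2-SVP would lie 5.7 kcal/mol from the one at B3LYP-D3(BJ)/def2-TZVP.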